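`CC(C)C/[CH:2]=[CH:7]/[CH2:6][SiH:4](C)C>>CC(C)C[C@H:2]([CH:7]=[CH2:6])[SiH:4](C)C`

`CO/[CH:2]=[CH:7]/[CH2:6][SiH:4](C)C>>CO[C@@H:2]([CH:7]=[CH2:6])[SiH:4](C)C`

One class holds both reactions shown: taken from left to right as drawn, either one is a 1,3-silyl shift of an allylsilane.

The isobutyl member and the methoxy member differ in one group: the isobutyl member has an isobutyl group on C2, and the methoxy member has a methoxy group on C2, bonded through its oxygen. On the left-hand side of each reaction stands an allylsilane: C2 and C7 are joined by a double bond, C7 is bonded to the methylene carbon C6, and C6 is bonded to Si4, a silicon atom with one hydrogen and two methyl groups. On the right-hand side stands an isomer in which Si4 is bonded to C2, and C6 is the terminal methylene carbon of a vinyl group. For both members the Si4-C2 bond forms and the Si4-C6 bond breaks. C7-C2 drops to a single bond, and C6-C7 rises to a double bond. The changed group sits on C2 on both sides, an atom whose bonds change. On the left-hand side, C7 and C6 lie between C2 and Si4. On the right-hand side, the group and Si4 share C2, which also bears C7 and one hydrogen.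

A difference of 1.0 kcal/mol or less is too close to call; above that, the lower reaction energy is the more negative or less positive one; the four reaction energies are electronic energies, computed at B3LYP-D3(BJ)/def2-SVP; for both members the reaction energy is taken between the reactant and the product, each at its lowest located minimum, right-hand side less left-hand side; reactants and products keep their gas-phase structures, and the solvent model is applied to these in a single-point calculation. The reaction energies in the gas phase are 3.2 kcal/mol (the isobutyl member) and 8.2 kcal/mol (the methoxy member): a difference of 5.0 kcal/mol, and the isobutyl member lies lower. For the reaction energy in a conductor-like polarizable continuum model of toluene the calculation returns 3.2 kcal/mol for the isobutyl member and 8.4 kcal/mol for the methoxy member: a difference of 5.2 kcal/mol, and the isobutyl member lies lower. Run the methoxy member's reaction forwards and the isobutyl member's backwards, on paper: the energy of that exchange is the methoxy member's reaction energy less the isobutyl member's. As the medium changes, the isobutyl member's reaction energy shifts by 0.0 kcal/mol, the methoxy member's by +0.2 kcal/mol; the difference between the two changes by 0.2 kcal/mol, from +5.0 kcal/mol to +5.2 kcal/mol. From 183 reactions of this class 241 pairs were formed and counted: the median shift of a reaction energy is 0.1 kcal/mol in size, the median change of a difference 0.1 kcal/mol; eight in ten differences change by 0.3 kcal/mol or less; for the 133 pairs that can be ranked in the gas phase, the ranking in the conductor-like model of toluene is the same in 127, reversed in none and too close to call in 6; this pair is part of that count. For a pair of the class that was not counted, take the difference in the conductor-like model of toluene to be its value in the gas phase: within 0.3 kcal/mol of that value eight times out of ten; the ranking is kept in 127 of 133 ranked pairs; in this class one reaction energy alone shifts no more than a difference changes: 0.1 kcal/mol against 0.1 kcal/mol in the median; whether the continuum model is right in itself, these counts do not say. The rule, applied to this pair, misses by 0.2 kcal/mol, within the 0.3 kcal/mol allowed; in the gas phase as in the conductor-like model of toluene, the lower reaction energy belongs to the isobutyl member.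

How often such an estimate holds was counted on some computed cases of the class; for further cases it may hold less often.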